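On seeing the structures the forecaster thought of what was missing: no catalyst and no acid would help this pairing along.

The step as drawn is `Br[C:3]([CH:8]=[CH2:1])=[CH2:7].COCC[CH:5]=[O:4]>>COCC[C@@H:5]1[CH2:7][C:3](Br)=[CH:8][CH2:1][O:4]1`. As drawn, from left to right, this step is a hetero-Diels-Alder reaction of a diene with a heterodienophile. Partner A is `[CH2:1]=[CH:8][C:3](=[CH2:7])Br`, which bears C1, C3, C7 and C8, and partner B is `COCC[CH:5]=[O:4]`, which bears O4 and C5.

The drawing shows what must change. C5 is the aldehyde carbon and O4 is its oxygen, while C7 and C1 are the two methylene ends of partner A. The new bond C7-C5 forms at one end and the new bond C1-O4 forms at the other, so a six-membered ring closes. C5-O4 drops to a single bond. C7-C3 and C8-C1 drop to single bonds as well, and C3-C8 rises to a double bond. The bromine stays on C3 and the methoxyethyl chain stays on C5.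

The forecaster judged that the plain alkyl chain would leave the carbonyl weakly activated. The bromine on C3 should give only slight help. The forecaster concluded that the step would be slow, and it expected a barrier to match.

For the two new bonds the forecaster reasoned from the carbonyl. C5 should be the electrophilic end and should couple with the nucleophilic terminus C7, so C7-C5 should be the more developed bond at the transition state. The forecaster expected the bond from the electron-rich oxygen to C1 to stay longer.

The forecaster then assumed a moderate release of energy over the whole step. Both forming bonds should stand between contact distance and product distance, and the forecaster concluded that the transition state would be central.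

Now to the calculation, beginning with the climb. As a convention for what comes next, unless something else is named, an energy here is an enthalpy at ωB97M-V/def2-TZVP on geometries from B3LYP-D3(BJ)/def2-SVP in the gas phase and a barrier is counted from the separated molecules. On the orbital side, the gap from the HOMO of partner B to the LUMO of partner A at B3LYP-D3(BJ)/def2-SVP, 5.7 eV, is smaller than the gap from the HOMO of partner A to the LUMO of partner B at B3LYP-D3(BJ)/def2-SVP, 6.1 eV. The climb can be split into the cost of bending each partner and what the bent partners get back from each other. The 25.8 kcal/mol of electronic energy to distort partner A, the 14.3 kcal/mol of electronic energy to distort partner B and the electronic interaction energy of -20.6 kcal/mol between them add up to the barrier of 19.5 kcal/mol in electronic energy above the separated molecules at B3LYP-D3(BJ)/def2-SVP in the gas phase. The enthalpy climb comes out as a 25.9 kcal/mol barrier above the separated molecules, in enthalpy at ωB97M-V/def2-TZVP//B3LYP-D3(BJ)/def2-SVP in the gas phase. The blind forecast of 28.0 kcal/mol for the barrier in enthalpy above the separated molecules at ωB97M-V/def2-TZVP//B3LYP-D3(BJ)/def2-SVP in the gas phase turned out 2.1 kcal/mol too high. The end of the step brings a reaction energy that comes to -25.5 kcal/mol between the separate, relaxed molecules of the two sides, in enthalpy at ωB97M-V/def2-TZVP//B3LYP-D3(BJ)/def2-SVP in the gas phase.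

Next come the lengths at the saddle point. On the carbon side the optimised structure has C7-C5 at 2.05 Å at the transition state. The forecast of 2.04 Å for C7-C5 turned out 0.01 Å too short, which counts as a hit. The oxygen side has C1-O4 at 2.04 Å. The forecast of 2.22 Å for C1-O4 turned out 0.18 Å too long. The finished ring ends up with C7-C5 at 1.54 Å at the product end of the path and C1-O4 at 1.41 Å.

Lengths are one measure, and bond orders are another. By bond order is meant the Wiberg bond order in the IAO basis, by charge the IAO charge, at B3LYP-D3(BJ)/def2-SVP. How far have the new bonds come at the saddle point? The structure there carries C7-C5 with a bond order of 0.46 at the transition state and C1-O4 with a bond order of 0.35. In terms of progress, C7-C5 has made 47% of its change in bond order, and C1-O4 has made 35% of its change in bond order. Inside partner A the same structure has C3-C8 with a bond order of 1.38, C7-C3 with a bond order of 1.40 and C8-C1 with a bond order of 1.49. The carbonyl of partner B has C5-O4 with a bond order of 1.44. The two forming bonds have made 41% of their change in bond order on average. The blind forecast that the transition state would be central holds: this is a central transition state.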